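A: What happens in this step, `C/[C:9](=[CH:1]/[C:4](c1cccc(F)c1)=[O:3])[O:7][CH:6]=O>>C[C:9](/[CH:1]=[C:4](/c1cccc(F)c1)[O:3][CH:6]=O)=[O:7]`, and how high is its barrier?

B: Start with what sits on the labelled atoms. C9 carries a methyl group and O7, and its double bond runs to C1. C1 bears one hydrogen and links C9 to C4. C4 carries a benzene ring with a fluorine meta to the point of attachment, and its double bond runs to O3, a ketone oxygen. O7 is the bridge to C6, and C6 is a formyl carbon, with one hydrogen and one doubly bound oxygen that has no label. The reactant therefore has an oxygen at each end of a chain of O3, C4, C1, C9 and O7, and the formyl group sits on one of those two oxygens. As drawn, O7 and C4 stand on the same side of the C1-C9 double bond.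

Now read the product. The formyl group stands on O3, and O7 has become a ketone oxygen on C9, which still carries its methyl group. Thus O3-C6 forms and O7-C6 breaks, one bond made and one lost at the same carbon. The double bonds along the chain move with it: C4-C1 rises to a double bond, C9-O7 rises to a double bond, O3-C4 drops to a single bond and C1-C9 drops to a single bond. The formyl carbon keeps its hydrogen and its doubly bound oxygen, and the benzene ring, the methyl group and the hydrogen on C1 stay where they are. In the reactant the ketone stands next to the benzene ring; in the product it stands next to the methyl group. Between these two structures lies one saddle point, with a minimum on each side.

Each number in a solvent rests on single points at the gas-phase geometries, in electronic energy at B3LYP-D3(BJ)/def2-SVP, and is set against the gas phase; the barrier is counted from the minimum at the reactant end of the path; up to 0.5 kcal/mol counts as about the same. The formyl transfer from O7 to O3 has a barrier of 10.4 kcal/mol in the gas phase. In the conductor-like model acetonitrile leaves the barrier unchanged to the tenth of a kcal/mol and toluene leaves it unchanged to the tenth of a kcal/mol: both count as about the same as in the gas phase. In SMD acetonitrile lowers the barrier by 0.3 kcal/mol and toluene lowers it by 0.4 kcal/mol: both count as about the same as in the gas phase. Which of the two continuum models is used, the conductor-like one or SMD, moves the barrier by no more than 0.5 kcal/mol for either solvent. The charges are IAO charges. The labelled atoms as drawn are O3, C4, C1, C9, O7 and C6, that is, the two oxygens, the three chain carbons between them and the formyl carbon; at them O3-C6 forms, O7-C6 breaks, and O3-C4, C4-C1, C1-C9 and C9-O7 change order. The labelled atoms bear about as much charge, whatever its sign, at the transition state as at the reactant end of the path. In every 100 steps computed alike whose labelled atoms bear about as much charge, signs aside, at the transition state, acetonitrile in the conductor-like model lowers the barrier in 51, raises it in 16 and leaves it about the same in 33: this step belongs to the 33 with about the same barrier; in SMD acetonitrile leaves this step's barrier about the same.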